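`C[N-:1][N+:6]#[C:2]C(F)(F)F.C[C:7](C)=[CH2:9]`

Two bonds have to be made, C2-C7 and N1-C9, and as drawn none has to be broken outright. Two others change their drawn order: C7-C9 drops to a single bond, and C2-N6, a triple bond in the reactant, is a double bond in the product. One reactant is `C[N-:1][N+:6]#[C:2]C(F)(F)F`. Its chain runs from the methyl group on N1 through N6 to C2, which carries the trifluoromethyl group; N1 bears the formal negative charge and N6 the formal positive charge. The other reactant is `C[C:7](C)=[CH2:9]`, in which C7 carries two methyl groups and C9 is the methylene end. The labels pair C2 with the carbon that bears the two methyl groups, and N1 with the methylene end. The product is `C[N:1]1[N:6]=[C:2](C(F)(F)F)[C:7](C)(C)[CH2:9]1`, a five-membered ring of N1, N6, C2, C7 and C9. The trifluoromethyl group stays on C2, the two methyl groups stay on C7, and the third methyl group stays on N1. N6 stands in the ring between N1 and C2 and carries no substituent. C9 is bonded to N1 and C7 and keeps its two hydrogens.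

As drawn, from left to right, this step is a 1,3-dipolar cycloaddition of a nitrile imine to an alkene.

The reacting atoms at the transition state form a ring of five atoms: N1, N6, C2, C7 and C9. Three things are open. How high is the climb to that transition state? Where on the path does it lie? And do the two new bonds change in one stage or one after the other?

Answering these takes energies and bond orders, and both need a convention. Barriers are counted from the complex of the two partners; unless something else is named they are given in electronic energy, in the gas phase, at B3LYP-D3(BJ)/def2-SVP. The bond orders are of Wiberg's kind, in the IAO basis and the charges are IAO charges.

On the path, the atoms to look at are C2, C7, N1 and C9. At 2% of the stretch of the path in which the bonds change the electronic energy at B3LYP-D3(BJ)/def2-SVP in the gas phase is 6.9 kcal/mol above the complex of the two partners, with C2-C7 at 2.69 Å (bond order 0.05), N1-C9 at 2.73 Å (0.05).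

The next place to look is the top of the climb. The climb comes out as a barrier of 10.5 kcal/mol in electronic energy above the complex of the two partners at B3LYP-D3(BJ)/def2-SVP in the gas phase. The second figure for the same saddle point is a barrier of 13.1 kcal/mol in electronic energy above the complex of the two partners at ωB97M-V/def2-TZVP//B3LYP-D3(BJ)/def2-SVP in the gas phase. As for its place on the path, the transition state lies at 32% of the stretch of the path in which the bonds change, and judged by how far the bond changes have come, the transition state is early.

Now the question of the two new bonds. Along the path the bonds change in one stage. Taken bond by bond, C2-C7 is half changed at 50% of the stretch of the path in which the bonds change, and N1-C9 is half changed at 54% of that stretch.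

Past the transition state, the atoms to look at are again C2, C7, N1 and C9, the ends of the two new bonds. At 77% of the stretch of the path in which the bonds change the electronic energy at B3LYP-D3(BJ)/def2-SVP in the gas phase is 17.1 kcal/mol below the complex of the two partners, with C2-C7 at 1.81 Å (bond order 0.81), N1-C9 at 1.93 Å (0.75). At 77% of that stretch the path is not yet at its end: the energy there lies 45.4 kcal/mol above the minimum at the product end of the path. The calculation gives a reaction energy in electronic energy between the minima at the two ends of the path at B3LYP-D3(BJ)/def2-SVP in the gas phase that comes to -62.5 kcal/mol.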